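How far does the barrier of this step depend on the kind of calculation, and what do I allow for on a next one?

Let us begin with the groups around the reacting atoms in the reaction as drawn, `CC[C:5]1=[CH:6][CH:2]=[CH:9][C@H:4]1[B:8](OC)OC>>CC[C:5]1=[CH:4][C@H:9]([B:8](OC)OC)[CH:2]=[CH:6]1`. The step drawn here, read from left to right, is a [1,5]-sigmatropic shift of a boryl group around a cyclopentadiene ring.

The reactant has a five-membered carbon ring in which C4 is the one saturated atom. C4 carries a hydrogen and the boryl group, whose boron, B8, bears two methoxy groups. One ring neighbour of C4 is C5, which carries the ethyl group. The other is C9, which carries a hydrogen. C2 and C6 complete the ring, each with a hydrogen, and the ring's double bonds are C6-C5 and C9-C2.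

In this step, B8-C4 breaks and B8-C9 forms. C6-C5 drops to a single bond, and C9-C2 drops to a single bond. C4-C5 rises to a double bond, and C2-C6 rises to a double bond. The product has C9 as its saturated ring atom, bearing the boryl group and a hydrogen, and C4 keeps a hydrogen as an end of the new double bond to C5.

Counted from the reactant at its lowest located minimum: electronic energies, gas phase, geometries from B3LYP-D3(BJ)/def2-SVP throughout. +1.2 kcal/mol: by so much this step's barrier moves from M06-2X/def2-TZVP, 14.5 kcal/mol, to ωB97M-V/def2-TZVP, 15.7 kcal/mol. In its class, 61 steps computed alike, the same change comes to +0.7 kcal/mol in the median and to between 0.0 kcal/mol and +1.3 kcal/mol in eight of ten: this step lies inside that span. What to allow for on a next step of this class computed alike: 0.7 kcal/mol around the barrier at M06-2X/def2-TZVP with the class's median added, as in eight of ten or more of these steps. Left as it stands, this step's 14.5 kcal/mol at M06-2X/def2-TZVP lies 1.2 kcal/mol from its barrier at ωB97M-V/def2-TZVP; adding the median gives 15.2 kcal/mol and leaves 0.5 kcal/mol: within the allowance. The 61 steps counted do not include this step.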